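The ring of atoms in which the bonds change stands at the saddle point of `C/[CH:5]=[CH:3]/[CH2:6][CH2:9]/[CH:4]=[CH:7]/C(=O)C(F)(F)F>>C[C@@H:5]([CH:3]=[CH2:6])[C@H:7](C(=O)C(F)(F)F)[CH:4]=[CH2:9]`, and it has six members: C5, C3, C6, C9, C4 and C7, in that order around the ring. Neither the reactant nor the product contains a ring as drawn. The reactant reads as an open chain. A methyl group stands on C5, and C5 is doubly bonded to C3. C3 is joined to the methylene carbon C6, C6 to the methylene carbon C9, and C9 to C4. C4 is doubly bonded to C7, and C7 carries a ketone carbonyl whose other substituent is the trifluoromethyl group. Both double bonds are drawn trans, and two methylene carbons separate them. Counting along the chain from C5 to C7 gives six carbons, so a bond between these two ends closes the ring of the saddle point, and C6-C9 stands across from that new bond. The product shows what the step does. C5-C7 forms and C6-C9 breaks. C3-C6 rises to a double bond, and C9-C4 rises to a double bond. C5-C3 drops to a single bond, and C4-C7 drops to a single bond. With curved arrows, three electron pairs shift around the ring. C6 and C9 end up as terminal methylene carbons, and the linear chain has become a branched one, with a vinyl group on C5 and another on C7. Reactant and product are neutral isomers: nothing enters and nothing leaves. The ring of the optimised transition state is a boat, and the ketone carbonyl is s-cis to the reacting C4-C7 double bond.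

Each number in a solvent rests on single points at the gas-phase geometries, in electronic energy at B3LYP-D3(BJ)/def2-SVP, and is set against the gas phase; the barrier is counted from the minimum at the reactant end of the path; up to 0.5 kcal/mol counts as about the same. The calculation finds a barrier of 36.2 kcal/mol in the gas phase. In the conductor-like model acetonitrile lowers the barrier by 1.1 kcal/mol and toluene lowers it by 0.5 kcal/mol: the second counts as about the same as in the gas phase. The trifluoromethyl group stands on the carbonyl carbon attached to C7, outside the ring of reacting atoms. In SMD acetonitrile lowers the barrier by 0.1 kcal/mol and toluene raises it by 0.9 kcal/mol: the first counts as about the same as in the gas phase. C5 and C7 each carry one of the two substituents of the chain, and each is a stereocentre in the product as drawn. Between the conductor-like model and SMD the barrier differs most for toluene: by 1.4 kcal/mol, SMD's being the higher. The charges are IAO charges. The labelled atoms are, as drawn, the chain carbons C5, C3, C6, C9, C4 and C7: at them C5-C7 forms, C6-C9 breaks, C3-C6 rises to a double bond, C9-C4 rises to a double bond, C5-C3 drops to a single bond and C4-C7 drops to a single bond. Signs aside, the labelled atoms bear about as much charge at the transition state as at the reactant end of the path. Take 100 steps computed alike whose labelled atoms bear about as much charge, signs aside, at the transition state: acetonitrile in the conductor-like model lowers the barrier in 54 of them, leaves it about the same in 33 and raises it in 13; this step is among the 54 with the lower barrier; in SMD acetonitrile leaves this step's barrier about the same. This step's gas-phase barrier is better taken from ωB97M-V/def2-TZVP, which on the same geometries gives 45.4 kcal/mol.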